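Question: in the step `COB(OC)[C@H:5]1[O:3][O:9][O:4][CH2:6]1>>[O:4]=[CH2:6].COB(OC)/[CH:5]=[O+:3]\[O-:9]`, which bonds change, and where does this step stand among those of its class?

C5 carries one hydrogen and a boron atom with two methoxy groups, and it is drawn as a stereocentre; C6 is a methylene carbon, with two hydrogens. The step drawn here, read from left to right, is a cycloreversion of a primary ozonide to a carbonyl oxide and a carbonyl compound.

The left side is the single molecule `COB(OC)[C@@H:5]1[CH2:6][O:4][O:9][O:3]1`, a five-membered ring of two carbons and three oxygens in an unbroken row. Read round the ring, the atoms stand in the order C5, O3, O9, O4, C6, and C6 is bonded back to C5. The right side holds two molecules. One is formaldehyde, `[CH2:6]=[O:4]`, made up of C6, its two hydrogens and O4, a terminal oxygen. The other is the carbonyl oxide `COB(/[CH:5]=[O+:3]\[O-:9])OC`, the product that carries the boron group. In it, O3 stands between C5 and O9, with a formal positive charge on O3 and a formal negative charge on the terminal O9. Two bonds break, C5-C6 and O9-O4. C5-O3 rises to a double bond, and O4-C6 rises to a double bond. No bond joins atoms that were unbonded in the ring.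

The energies are electronic, in the gas phase; both levels are run on one set of geometries, from B3LYP-D3(BJ)/def2-SVP; by reaction energy is meant the difference between the separate, relaxed molecules of the two sides. The reaction energy of this step is 6.3 kcal/mol at M06-2X/def2-TZVP, 6.6 kcal/mol at ωB97M-V/def2-TZVP, a shift of +0.3 kcal/mol. Among the 31 steps counted for this class, shifts run from +0.4 kcal/mol to +1.1 kcal/mol in eight cases of ten, with a median of +0.8 kcal/mol; among those counted, this step lies under that span. As to a further step of the class, the estimate of the reaction energy at ωB97M-V/def2-TZVP is the value at M06-2X/def2-TZVP plus 0.8 kcal/mol, allowing 0.4 kcal/mol, that span's farthest reach from its median; such a margin covers the move from one level to the other and says nothing of the error left at the second. Applied to this step, the rule turns 6.3 kcal/mol into 7.1 kcal/mol (plus 0.8 kcal/mol), against 6.6 kcal/mol at ωB97M-V/def2-TZVP; the difference, 0.5 kcal/mol, is outside the margin.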